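The bonds to be made and broken can be read from the drawing: `C[CH:1]=[C:3]=O.CC(C)(C)[CH:5]=[C:6]=O>>CC(C)(C)[C@H:5]1[C:3](=O)[C@H:1](C)[C:6]1=O`. As drawn, from left to right, this step is a [2+2] cycloaddition of two ketenes to a cyclobutane-1,3-dione.

Two bonds form, C1-C6 and C3-C5. Each joins the substituted carbon of one ketene to the carbonyl carbon of the other. C1-C3 drops to a single bond, and C5-C6 drops to a single bond; what is gone from each of these two carbon-carbon links is its second bond. The partner on the left is methylketene: C1 carries a methyl group and a hydrogen and is doubly bonded to C3, and C3 is doubly bonded to an oxygen as well. The partner on the right is tert-butylketene: C5 carries a tert-butyl group and a hydrogen and is doubly bonded to C6, and C6 is doubly bonded to its own oxygen. The product is a four-membered carbocycle with two ketone groups, a methyl group and a tert-butyl group. Its ring runs from C5 to C3, on to C1, on to C6 and back to C5. C3 and C6 are the ketone carbons. C1 and C5 each bear two constitutionally identical ring branches, and the drawing gives them a defined relative configuration, trans.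

All energies are electronic energies in the gas phase; a reaction energy is the difference between the separate, relaxed molecules of the two sides; the geometries come from B3LYP-D3(BJ)/def2-SVP and stay the same at both levels. For this step the calculation gives a reaction energy of -24.6 kcal/mol at B3LYP/def2-SVP and of -31.5 kcal/mol at B3LYP-D3(BJ)/def2-SVP; that is a shift of -6.9 kcal/mol. Within the class, over 52 counted steps, the median shift is -7.3 kcal/mol and eight of ten fall between -7.9 kcal/mol and -5.2 kcal/mol; not among those counted, this step lies inside that span. As to a further step of the class, the reaction energy at B3LYP-D3(BJ)/def2-SVP is estimated as the one at B3LYP/def2-SVP less 7.3 kcal/mol, give or take 2.1 kcal/mol, that span's farthest reach from its median; what the margin covers is the shift's spread among the counted steps, not the error of either level. For this step the rule yields -24.6 kcal/mol less 7.3 kcal/mol, that is -31.9 kcal/mol; at B3LYP-D3(BJ)/def2-SVP the calculation gives -31.5 kcal/mol, a gap of 0.4 kcal/mol, inside the margin.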